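Bonds to account for, as drawn in `[C@@]1(CO)(C)C(=O)[C@@H]([OH:6])C[C@]2(C)[C@@H]1CCC([C@H]2CCC1C(=O)OCC=1)=C.[C:2](C(C)C)(=O)[n+:3]1ccc(cc1)N1CCCC1.CC([O-:1])=O>>[C@@H]1([C@]2([C@@H]([C@@](C([C@H](C2)[O:6][C:2](=O)C(C)C)=O)(CO)C)CCC1=C)C)CCC1C(OCC=1)=O.CC(=O)[OH:1].c1c[n:3]ccc1N1CCCC1`: O6-C2 and H6-O1 have to form, C2-N3 and O6-H6 have to break. As drawn, the step is an acyl transfer from an acyl pyridinium ion to an alcohol, with a carboxylate taking the proton.

What sits on the reacting atoms? C2 is the carbonyl carbon of the isobutyryl group, and it bears N3, the ring nitrogen of the pyridinium with the formal positive charge. The pyrrolidine ring stands on the ring carbon opposite N3. O6 is a secondary hydroxyl oxygen, and its carbon stands next to the ketone carbonyl of the substrate. The substrate carries a second hydroxyl group, on a hydroxymethyl group, and that one is unchanged in the product. O1 is the acetate oxygen with the formal negative charge. H6 sits on O6 in the reactants and on O1 in the products.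

Open questions, then. How long are O6-C2 and C2-N3 in the transition structure? Where does H6 stand between O6 and O1? How large is the barrier, and where does the step come out?

On the reactant side the computation returns C2-N3 at 1.47 Å at the reactant end, with O6-H6 of length 0.99 Å at the start of the path. The saddle point shows lengths of 1.94 Å for O6-C2 and 1.18 Å for H6-O1 and 1.55 Å for C2-N3 and 1.23 Å for O6-H6. On the product side the optimised structure shows O6-C2 of length 1.36 Å in the path's last minimum, with H6-O1 measuring 0.98 Å at the path's end.

Now for how much bonding each of these carries at the transition state. A note on the measure: Wiberg bond orders are those of GFN2-xTB. Which has changed further there, O6-C2 or C2-N3? For this pair the calculation shows a bond order of 0.34 for O6-C2 at the saddle, with a bond order of 0.79 for C2-N3. Around H6 the computed values are a bond order of 0.46 for H6-O1, with a bond order of 0.37 for O6-H6.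

On to the energies: gas-phase electronic energy is meant, measured from the starting minimum; at the start of the path the molecules lie together as a single complex. The source of both energies and geometries is a neural network potential named OrbMol v2. The potential was trained to match ωB97M-V/def2-TZVPD. A small network taught on like steps at the potential's target DFT level adjusted the electronic energies and left the geometries unchanged. This step has a 10.1 kcal/mol barrier. It comes out at a reaction energy of -17.0 kcal/mol, from start to end of the path, the products staying together as one complex. The start is one located arrangement of the partners, in one conformer, which need not be the lowest. The electronic energies contain no zero-point energy, and a hydrogen moves in this step. At the end of this path the pyridine has left the carbon; a shallow tetrahedral adduct on the way is not ruled out at the reference level.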